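`C[C:7]#[N+:9][N-:2][C:4](c1ccc(C(F)(F)F)cc1)=[CH2:5]`

The bonds at stake are C7-C5, N2-C4, C4-C5 and C7-N9, labelled in `C[C:7]#[N+:9][N-:2][C:4](c1ccc(C(F)(F)F)cc1)=[CH2:5]>>C[C:7]1=[N:9][N:2]=[C:4](c2ccc(C(F)(F)F)cc2)[CH2:5]1`.

As drawn, from left to right, this step is a 1,5-electrocyclisation of an N-vinyl nitrile imine.

What stands on the left? An open-chain molecule, neutral overall, with a formal positive charge on N9 and a formal negative charge on N2. Its nitrile imine unit ends at C7, which carries a methyl group. Its vinyl unit ends at C5, a methylene end with two hydrogens. C4, the other carbon of the vinyl unit, carries a phenyl ring with a trifluoromethyl group para to C4.

What stands on the right? A single neutral molecule built from the same atoms, with a five-membered ring of three carbon atoms and two adjacent nitrogen atoms. The formal charges of N9 and N2 are gone.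

Which bond is new? C7-C5 forms. It joins the carbon of the nitrile imine unit to the methylene end, and the ring closes with it. N2-C4 rises to a double bond.

Which bonds are gone? The drawing marks no bond as broken outright. C4-C5 drops to a single bond. C7-N9, drawn triple on the left, is drawn double on the right.

What sits at the two ends of the new bond on the right? C7 bears the methyl group. C5 is the one ring atom that bears hydrogen.

Energies, geometries and harmonic frequencies alike come from B3LYP-D3(BJ)/def2-SVP, gas phase; in this class one molecule becomes another; for both reaction energies the reactant side's energy is taken off the product side's: a difference between the reactant and the product, each at its lowest located minimum.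

This step has an electronic reaction energy of -40.8 kcal/mol; with zero-point energy it stands at -39.3 kcal/mol: a correction of +1.5 kcal/mol.

Every vibration keeps some energy even at absolute zero, its zero-point energy; the number of molecules stays the same, so no free motion is traded for vibration: the correction comes from vibrations that have grown stiffer or softer.

Across all classes, over 14,077 computed steps in which one molecule becomes another (none larger than 26 non-hydrogen atoms), the corrections have their median at 0.0 kcal/mol; -0.9 kcal/mol to +1.8 kcal/mol holds four in five; so a step of no known class is estimated by its electronic reaction energy unchanged, with 1.8 kcal/mol as the margin.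

Set apart as this class, 133 counted steps show a median correction of +1.5 kcal/mol, with +1.2 kcal/mol to +1.7 kcal/mol for four in five; this step lies inside that range.

For a further step of the class: add 1.5 kcal/mol to its electronic reaction energy to obtain the one with zero-point energy; margin 0.3 kcal/mol, as far as that range reaches from the median; it is the correction's spread that the margin measures: how accurate the reaction energy is at this level is another matter.

Worked on this step, the rule by the count of molecules keeps -40.8 kcal/mol; computed: -39.3 kcal/mol; 1.5 kcal/mol apart, inside the count's margin of 1.8 kcal/mol.

The class's rule on this step: -40.8 kcal/mol plus 1.5 kcal/mol gives -39.3 kcal/mol, which is the computed value to the tenth; of the two the class's rule lands nearer. B3LYP-D3(BJ)/def2-SVP puts this step's electronic reaction energy too high: on the same geometries ωB97M-V/def2-TZVP gives -51.2 kcal/mol.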